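How high is the barrier for this step, and how far have its two bonds changed at the transition state? You have the structures in front of you: `c1(Cl)cccc(Cl)c1N1C(=O)/C(c2c1cccc2)=C\c1cc2c(c(C)ccc2n[c:6]1[Cl:2])C.c1cc[n-:1]c1>>c1[n:1](-[c:6]2nc3c(c(c(cc3)C)C)cc2/C=C2/c3ccccc3N(c3c(cccc3Cl)Cl)C2=O)ccc1.[Cl-:2]`. The step is an attack of an anionic nucleophile on an aromatic carbon that bears a halogen.

What has to change? C6-N1 forms and C6-Cl2 breaks. What sits around C6? It is a member of a six-membered ring, bonded to the ring nitrogen on one side and, on the other, to a ring carbon that carries a carbon-carbon double bond. That double bond runs out to a five-membered ring with a carbonyl group and a nitrogen bearing a phenyl ring with two chlorine atoms. The second ring of the bicyclic part carries two methyl groups. And the other partner? The pyrrolide is a five-membered ring with its formal negative charge on N1. In the products N1 is bonded to C6, and Cl2 is a chloride anion.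

Three questions are open. Where do the two bonds stand at the saddle point? Which partner supplies the electrons? How high is the climb?

Take the geometry. In the reactant you see C6-Cl2 measuring 1.74 Å at the start of the path. The saddle point has a C6-N1 length of 2.07 Å and C6-Cl2 at 1.79 Å at the saddle. And on the other side? There you find C6-N1 of length 1.41 Å at the path's product end.

Now the bond orders, with a word on what they are: bond orders (Wiberg) and charges stem from GFN2-xTB. The transition state has a bond order of 0.36 for C6-N1 at the saddle and a bond order of 0.90 for C6-Cl2.

Which partner supplies the electrons? Look at both: the pyrrolide has given up charge at the transition state, and the substrate has taken up charge at the saddle point.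

Now the energies, and a note on them: the zero is the complex of the two partners, with gas-phase electronic energy, unless said otherwise. Behind the energies and coordinates stands the neural network potential OrbMol v2. How high is the climb, then? The computation returns a 12.6 kcal/mol barrier for this step. And where does the step come out? You are looking at a reaction energy of -37.6 kcal/mol, between the minima at either end, where the products remain together as one complex. One initial conformer underlies the barrier. The potential mimics ωB97M-V in def2-TZVPD. A correction fitted to DFT on steps of this kind lowered the energy of the saddle point by three tenths of a kcal/mol.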